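Step to look at: `[CH2:5]=[N+:1]=[N-:7].COC[CH:9]=[S:6]>>COC[C@@H:9]1[N:7]=[N:1][CH2:5][S:6]1`. C9 carries one hydrogen and a methoxymethyl group and is doubly bonded to S6; C5 is a bare methylene end, with two hydrogens, doubly bonded to N1. As drawn, from left to right, this step is a 1,3-dipolar cycloaddition of a diazo compound to a thiocarbonyl group. On the left, `[CH2:5]=[N+:1]=[N-:7]` is diazomethane, the chain C5, N1, N7 with a formal plus on N1 and a formal minus on N7. Its partner `COC[CH:9]=[S:6]` is a thioaldehyde, with the ether oxygen one carbon away from C9. On the right stands one molecule, `COC[C@@H:9]1[N:7]=[N:1][CH2:5][S:6]1`, a ring of five atoms, C9, N7, N1, C5 and S6, with a nitrogen-nitrogen double bond in it and no formal charges. C5-S6 and N7-C9 are the new bonds. No pair of atoms comes apart: C5-N1 drops to a single bond, and S6-C9 drops to a single bond. C9 is a stereocentre in the product, drawn as one enantiomer. Only the level of the energy changes: the geometries are those of B3LYP-D3(BJ)/def2-SVP; a reaction energy is the difference between the separate, relaxed molecules of the two sides; electronic energies in the gas phase are used throughout. This step's reaction energy is -34.4 kcal/mol at B3LYP-D3(BJ)/def2-SVP and -31.9 kcal/mol at B3LYP-D3(BJ)/def2-TZVP; that is a shift of +2.5 kcal/mol. Within the class, over 71 counted steps, the shift has a median of +3.5 kcal/mol, eight of ten from +2.7 kcal/mol to +4.6 kcal/mol; this step, one of those counted, lies under that span. For a further step in this class, add 3.5 kcal/mol to the value at B3LYP-D3(BJ)/def2-SVP, and the result estimates its reaction energy at B3LYP-D3(BJ)/def2-TZVP; the margin is 1.1 kcal/mol, as far as that span reaches from the median; it is the shift's spread that the margin measures: how near either level comes to the true value is another matter. Worked on this step, -34.4 kcal/mol plus 3.5 kcal/mol makes -30.9 kcal/mol; the calculation at B3LYP-D3(BJ)/def2-TZVP has -31.9 kcal/mol, a gap of 1.0 kcal/mol, inside the margin; since the margin is the span's longer side, a step beyond the end nearer the median can still lie inside it. With the geometries unchanged, a better level, ωB97M-V/def2-TZVP, gives this step a reaction energy of -40.0 kcal/mol.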